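`Cl[C:1]#[N+:2][O-:3].COc1ccc(C[C:4]#[CH:6])cc1>>COc1ccc(C[c:4]2[o:3][n:2][c:1](Cl)[cH:6]2)cc1`

`[CH:1]#[N+:2][O-:3].COc1ccc(C[C:4]#[CH:6])cc1>>COc1ccc(C[c:4]2[o:3][n:2][cH:1][cH:6]2)cc1`

Each of the two reactions drawn here, read from left to right, is a 1,3-dipolar cycloaddition of a nitrile oxide to an alkyne.

One group differs, the group on C1: a chlorine atom in the chloro member, a hydrogen atom in the hydrogen member. C1 is itself a reacting atom and takes on a new bond, so the changed group stands directly on an atom of the forming ring. Everything else in the two drawings is shared.

The first partner in both is a nitrile oxide: a chain of C1, N2 and O3 with a triple bond C1-N2, a formal plus charge on N2 and a formal minus charge on O3. The second partner is the same terminal alkyne in both. C6 is the end carbon and carries a hydrogen. C4 carries a methylene group, and that links to a benzene ring with a methoxy group in the para position.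

Two bonds form: C1-C6 joins the carbon end of the nitrile oxide to the end carbon of the alkyne, and O3-C4 joins its oxygen end to the inner alkyne carbon. No bond breaks as drawn. C1-N2 and C6-C4, triple in the reactants, are double bonds in a Kekulé drawing of the product.

The products are neutral isoxazoles, each with a ring of five atoms: O3, N2, C1, C6, C4. Both have the para-methoxybenzyl group on C4 and a hydrogen on C6. C1 keeps its chlorine atom in the chloro member and its hydrogen atom in the hydrogen member.

A barrier means, for both members, the height above the separated molecules; two barriers that lie 1.0 kcal/mol or less apart count as too close to call; one set of geometries, from B3LYP-D3(BJ)/def2-SVP, serves both levels; the kind of energy and the medium stay the same throughout: electronic energy, in the gas phase.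

At B3LYP-D3(BJ)/def2-SVP the barrier is 5.3 kcal/mol for the chloro member and 11.1 kcal/mol for the hydrogen member; between the two lies a gap of 5.8 kcal/mol, the chloro member being the lower.

The chloro member's barrier stands at 9.8 kcal/mol and the hydrogen member's at 15.3 kcal/mol at ωB97M-V/def2-TZVP: the chloro member has the lower barrier, by 5.5 kcal/mol.

The chloro member's barrier moves by +4.5 kcal/mol from B3LYP-D3(BJ)/def2-SVP to ωB97M-V/def2-TZVP, the hydrogen member's by +4.2 kcal/mol: the gap (the hydrogen member's barrier less the chloro member's) goes from +5.8 kcal/mol to +5.5 kcal/mol and so moves by 0.3 kcal/mol.

With 101 pairs of 82 reactions of this class counted, the sizes of the moves have these medians: 4.2 kcal/mol for a barrier, 0.3 kcal/mol for a gap; for eight of ten gaps the move is 0.8 kcal/mol or less; where the gap is called at B3LYP-D3(BJ)/def2-SVP, in 51 pairs, the order holds at ωB97M-V/def2-TZVP in 43, turns in none and is too close to call in 8; this pair is among those counted.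

Turning to a further pair of the class, carry the gap over from B3LYP-D3(BJ)/def2-SVP to ωB97M-V/def2-TZVP unchanged and allow 0.8 kcal/mol, which covers eight cases of ten; a single barrier is another matter: its median move, 4.2 kcal/mol, is at least twice the gap's, 0.3 kcal/mol; these numbers leave aside how near either level comes to the truth.

Worked on this pair: a move of 0.3 kcal/mol, within the allowance of 0.8 kcal/mol; the pair's order holds: the chloro member has the lower barrier at B3LYP-D3(BJ)/def2-SVP and at ωB97M-V/def2-TZVP.

How often such an estimate holds was counted on some computed cases of the class; for further cases it may hold less often.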